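The structures can be read atom by atom. In `[CH:3]#[N+:6][CH2-:7]` the terminal carbon C3 carries one hydrogen and is joined by a triple bond to N6, which bears the formal positive charge. N6 is singly bonded to the methylene carbon C7, which bears the formal negative charge. In `O=C/[CH:2]=[CH:1]/C(F)(F)F` the double bond C2-C1 has a formyl group on C2 and a trifluoromethyl group on C1, and each of these two carbons also carries one hydrogen. The product `O=C[C@@H:2]1[CH:3]=[N:6][CH2:7][C@H:1]1C(F)(F)F` contains a five-membered ring made of C2, C3, N6, C7 and C1, with one nitrogen and four carbons. The formyl group stays on C2 and the trifluoromethyl group stays on C1, and both of these carbons are drawn as stereocentres. C3 keeps its hydrogen, the ring holds one carbon-nitrogen double bond, and the formal charges of the first partner are gone. All atoms of both reactants appear in the one product.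

Two new bonds form, C3-C2 and C7-C1, while C2-C1 drops to a single bond and C3-N6 drops to a double bond. C3-C2 ties the carbon with the formyl group to the hydrogen-bearing end of the first partner. C7-C1 ties the carbon with the trifluoromethyl group to its methylene end. As drawn, from left to right, this step is a 1,3-dipolar cycloaddition of a nitrile ylide to an alkene.

The drawings leave several questions open. Where along the path does the transition state lie? How high is the barrier? Do the two new bonds change together or one after the other? What energy separates the two ends of the path?

For the answers, what follows is electronic energy at B3LYP-D3(BJ)/def2-SVP in the gas phase wherever nothing else is named, with each barrier counted from the complex of the two partners. The bond orders are of Wiberg's kind, in the IAO basis and the charges are IAO charges.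

The lengths to watch are those of the two new bonds. In the calculation, at 25% of the stretch of the path in which the bonds change the electronic energy at B3LYP-D3(BJ)/def2-SVP in the gas phase is 2.7 kcal/mol above the complex of the two partners, with C3-C2 at 2.52 Å (bond order 0.17), C7-C1 at 2.45 Å (0.22).

Next comes the saddle point itself, and its place on the path. The transition state comes at 26% of the stretch of the path in which the bonds change. Judged by how far the bond changes have come, the transition state is early. The climb to this saddle point comes out as a barrier in electronic energy above the complex of the two partners at B3LYP-D3(BJ)/def2-SVP in the gas phase that comes to 2.6 kcal/mol. Beside it stands a barrier in electronic energy above the complex of the two partners at ωB97M-V/def2-TZVP//B3LYP-D3(BJ)/def2-SVP in the gas phase that comes to 3.9 kcal/mol.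

The question of sequence can now be put to each new bond on its own: at what point of the path is each at the midpoint of its change? C3-C2 reaches half of its change at 58% of the stretch of the path in which the bonds change, and C7-C1 reaches half of its change at 47% of that stretch. Along the path the bonds change in one stage.

The same two bonds are then to be read again, with the ring atoms C2, C3, N6, C7 and C1 in view. The computed path has it that at 96% of the stretch of the path in which the bonds change the electronic energy at B3LYP-D3(BJ)/def2-SVP in the gas phase is 50.3 kcal/mol below the complex of the two partners, with C3-C2 at 1.71 Å (bond order 0.87), C7-C1 at 1.64 Å (0.93). At 96% of that stretch the path is not yet at its end: the energy there lies 12.7 kcal/mol above the minimum at the product end of the path. The calculation assigns the whole step a reaction energy in electronic energy between the minima at the two ends of the path at B3LYP-D3(BJ)/def2-SVP in the gas phase that comes to -63.0 kcal/mol. For steps of this kind the more reliable ωB97M-V/def2-TZVP puts the reaction energy about 8 kcal/mol lower than B3LYP-D3(BJ)/def2-SVP does, which would make it about -71 kcal/mol for this step.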